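`COC(OC)[C:7]1=[C:8](Cl)[CH2:9][N:4]=[N:2][CH2:6]1`

Which groups stand near the bonds that react? Chlorine sits on C8 and a dimethoxymethyl group sits on C7. These are the two carbons of the ring's carbon-carbon double bond. Beside them lie two methylene carbons, C9 next to C8 and C6 next to C7. Each methylene carbon is bonded to one nitrogen, C9 to N4 and C6 to N2, and N4 is doubly bonded to N2. The ring has six atoms. The two halves of the ring differ only in what C7 and C8 carry, and the reaction as drawn is `COC(OC)[C:7]1=[C:8](Cl)[CH2:9][N:4]=[N:2][CH2:6]1>>COC(OC)[C:7]([C:8](Cl)=[CH2:9])=[CH2:6].[N:4]#[N:2]`.

The step drawn here, read from left to right, is a retro-Diels-Alder loss of dinitrogen from a 3,6-dihydropyridazine to a diene.

What has to change between the two sides? C9-N4 breaks and C6-N2 breaks. C9-C8 rises to a double bond, and so does C7-C6. C8-C7 drops to a single bond, and N2-N4 rises to a triple bond. The ring is gone on the right-hand side, where a nitrogen molecule stands beside the open chain of four carbons. Chlorine stays on C8 and the dimethoxymethyl group stays on C7, so both substituents sit on the inner carbons of the diene, with C6 and C9 as its methylene ends.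

What shape should the path have? The forecaster reasoned that six electrons would shift around the ring through a single transition state. It expected no intermediate along the way, and so a path in one stage.

Where should the transition state lie, and how high should it stand? The forecaster argued that the nitrogen-nitrogen triple bond would be far stronger than the two carbon-nitrogen single bonds lost. It also expected the diene to gain conjugation that the ring lacked. So strongly downhill a step should have an early transition state, with the two carbon-nitrogen bonds only modestly stretched. The barrier should then be moderate, and the forecaster guessed a figure for it in electronic energy.

Which of the two carbon-nitrogen bonds should move ahead? The forecaster mistakenly thought that the chlorine on C8 should delocalize radical character developing at that end of the ring; such an allyl radical would spread over C9 and C7, not onto the middle carbon C8 or its chlorine. From that premise, the forecaster expected C9-N4 to change before C6-N2 within the one concerted event.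

Now to the calculation. Unless something else is named, an energy here is an electronic energy at B3LYP-D3(BJ)/def2-SVP in the gas phase, and a barrier is counted from the minimum at the reactant end of the path. The charges are IAO charges and the bond orders are of Wiberg's kind, in the IAO basis.

The thing to look at in the molecule is the pair of carbon-nitrogen bonds that hold the ring shut. 4% into the stretch of the path in which the bonds change, the electronic energy at B3LYP-D3(BJ)/def2-SVP in the gas phase stands at 3.6 kcal/mol above the minimum at the reactant end of the path; C9-N4 is 1.61 Å long (bond order 0.86), C6-N2 is 1.57 Å long (0.89).

How high is the top of the climb? The climb comes out as a 10.8 kcal/mol barrier in electronic energy above the minimum at the reactant end of the path at B3LYP-D3(BJ)/def2-SVP in the gas phase. Beside it stands a 13.9 kcal/mol barrier in electronic energy above the minimum at the reactant end of the path at ωB97M-V/def2-TZVP//B3LYP-D3(BJ)/def2-SVP in the gas phase. As for the height, the blind forecast of 30.0 kcal/mol for the barrier in electronic energy above the minimum at the reactant end of the path at B3LYP-D3(BJ)/def2-SVP in the gas phase came out 19.2 kcal/mol too high.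

Where on the path does that top stand? The transition state lies at 29% of the stretch of the path in which the bonds change. The blind forecast that the transition state would be early does not hold: judged by how far the bond changes have come, the transition state is central.

How do the two carbon-nitrogen bonds compare along the way? At the transition state, C9-N4 and C6-N2 are about equally far along. C9-N4 is half changed at 34% of the stretch of the path in which the bonds change, and C6-N2 is half changed at 37% of that stretch. The sequence: the blind forecast that C9-N4 would change before C6-N2 along the path stays open: the calculation does not settle it.

Does anything interrupt the path between its two minima? The shape of the path: the forecast that the path would run in one stage holds: the path runs in one stage.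

What is left of the two carbon-nitrogen bonds past the saddle point? The same pair of bonds is again the thing to look at. 51% into the stretch of the path in which the bonds change, the electronic energy at B3LYP-D3(BJ)/def2-SVP in the gas phase stands at 3.5 kcal/mol above the minimum at the reactant end of the path; C9-N4 is 2.10 Å long (bond order 0.27), C6-N2 is 2.03 Å long (0.29).

The point at 51% of that stretch is not the path's end: its energy stands 34.5 kcal/mol above the minimum at the product end of the path. The calculation gives a reaction energy of -31.0 kcal/mol in electronic energy between the minima at the two ends of the path at B3LYP-D3(BJ)/def2-SVP in the gas phase. With the geometries unchanged, a better level, ωB97M-V/def2-TZVP, gives this step a reaction energy of -36.1 kcal/mol.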